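Through the forecaster's eyes, I look at this: `C(n1nc(c(c1C)C[N:1](CCC[CH2:7][Br:9])Cc1c([nH]nc1C)C)C)c1ccccc1>>c1ccc(Cn2c(c(c(C)n2)C[N+:1]2(Cc3c([nH]nc3C)C)[CH2:7]CCC2)C)cc1.[Br-:9]`. As drawn, the step is a ring closure in which an amine displaces bromide from its own chain. The forecaster reasoned that N1 would attack C7 from the back side.

I check the drawing myself. In the reactant, N1 carries three carbon arms. Two are methylene links to pyrazole rings. One of those rings bears a benzyl group on nitrogen, and the other bears a hydrogen on nitrogen. The third arm is a chain of four carbons. C7 is its terminal carbon, and it is bonded to Br9. In the product, N1 carries four carbon substituents and a formal positive charge. It belongs to a five-membered ring, and bromide stands apart as an anion. Two bonds change: N1-C7 forms and C7-Br9 breaks.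

Back to the forecast. The forecaster reasoned that a neutral molecule parting into two opposite charges should show heavy charge separation at the transition state. That alone should make the climb costly. It expected several things to lower the climb. It thought closing a ring of five members should cost little. It judged bromide a good leaving group with a fairly weak bond to carbon. It expected the two aromatic rings to stabilize the developing cation by polarization. The forecaster reasoned that the ion pair would be poorly stabilized, so the transition state should lie late. It expected the bromine to be far along in its departure. It pictured the new N1-C7 bond as fairly short there.

Now I commit to a convention: barriers count from the minimum on the reactant side, in gas-phase electronic energy, unless said otherwise. Both energies and geometries stem from a neural network potential, OrbMol v2.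

How high is the climb? I get a barrier of 26.7 kcal/mol. The blind guess of 23.0 kcal/mol for the barrier was 3.7 kcal/mol too low. For the overall balance, the computation finds a 5.0 kcal/mol reaction energy between the path's two minima, with the products still together as an ion pair. The path began from a single starting conformer.

On to the bonds. Bond orders are Wiberg values, computed with GFN2-xTB. I note a bond order of 0.30 for N1-C7 at the saddle and a bond order of 0.57 for C7-Br9. By these values, the transition state lies earlier than the forecaster expected.

Now the bromine side. I begin with a C7-Br9 distance of 1.96 Å at the reactant end. Beside it stands a C7-Br9 distance of 2.46 Å in the transition state. The guess of 2.60 Å for C7-Br9 came out 0.14 Å too long.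

Now the nitrogen side. The product has N1-C7 measuring 1.52 Å at the product end. Against that I set an N1-C7 distance of 2.10 Å at the saddle point. The guess of 2.05 Å for N1-C7 proved 0.05 Å too short. The potential was built to copy ωB97M-V in def2-TZVPD. The uphill reaction energy belongs to the gas phase. A polar solvent stabilises the ammonium and bromide ions, and there such a ring closure runs downhill.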